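The question is how high the barrier of this step stands and what that number means. The step as drawn is `C=C/[CH:3]=[N+:9](/C)[O-:1].C[C:5](C=O)=[CH2:6]>>C=C[C@H:3]1[N:9](C)[O:1][CH2:6][C@:5]1(C)C=O`. C3 carries a vinyl group and is double-bonded to N9, which bears a methyl group and O1. C5 carries a methyl group and a formyl group, and C6 is a methylene end. C3-C5 and O1-C6 form, while C3-N9 and C5-C6 each drop to a single bond, so a ring of five atoms closes. As drawn, from left to right, this step is a 1,3-dipolar cycloaddition of a nitrone to an alkene. The saddle point in question is endo, with the formyl group s-cis to the reacting C5-C6 double bond.

From the structures alone one would expect the step to be strongly downhill, since two sigma bonds would be built from one pi bond of each partner. The forecaster expected the lost conjugation of the nitrone with its vinyl group and of the alkene with its aldehyde group to trim that gain, along with the quaternary centre in the ring. The forecaster mistakenly reasoned that the aldehyde group should make C5 electrophilic and that C3 should be the nucleophilic end of the dipole, when in fact that group makes C6 the electrophilic carbon and the nucleophilic end of a nitrone is the oxygen. It reasoned that C3 would have to reach C5 between a methyl group and an aldehyde group, and it expected that approach to push the barrier up.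

Unless the sentence names something else, read every energy as electronic energy at ωB97M-V/def2-TZVP on geometries from B3LYP-D3(BJ)/def2-SVP in the gas phase and every barrier as measured from the separated molecules. The calculation gives a barrier of 11.8 kcal/mol above the separated molecules, in electronic energy at ωB97M-V/def2-TZVP//B3LYP-D3(BJ)/def2-SVP in the gas phase. The blind forecast of 16.0 kcal/mol for the barrier in electronic energy above the separated molecules at ωB97M-V/def2-TZVP//B3LYP-D3(BJ)/def2-SVP in the gas phase was 4.2 kcal/mol too high.

Zero-point energy comes in next, with a barrier of 13.3 kcal/mol above the separated molecules, in electronic energy with zero-point energy at ωB97M-V/def2-TZVP//B3LYP-D3(BJ)/def2-SVP in the gas phase. Enthalpy brings a barrier of 12.6 kcal/mol above the separated molecules, in enthalpy at ωB97M-V/def2-TZVP//B3LYP-D3(BJ)/def2-SVP in the gas phase. The harmonic free energy stands at a barrier of 26.8 kcal/mol above the separated molecules, in free energy (harmonic, 1 atm) at ωB97M-V/def2-TZVP//B3LYP-D3(BJ)/def2-SVP in the gas phase. With the low modes treated after Grimme, the figure is a barrier of 27.1 kcal/mol above the separated molecules, in free energy (low modes after Grimme, 1 atm) at ωB97M-V/def2-TZVP//B3LYP-D3(BJ)/def2-SVP in the gas phase.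

The standard state of a free energy for dissolved molecules is the molar reference concentration at which each species is counted, and it replaces the reference pressure. Harmonic modes on this footing give a barrier of 24.9 kcal/mol above the separated molecules, in free energy (harmonic, 1 M) at ωB97M-V/def2-TZVP//B3LYP-D3(BJ)/def2-SVP in the gas phase. The low modes after Grimme on the same footing give a barrier of 25.2 kcal/mol above the separated molecules, in free energy (low modes after Grimme, 1 M) at ωB97M-V/def2-TZVP//B3LYP-D3(BJ)/def2-SVP in the gas phase.

The step leads to the ring product. Its balance is a reaction energy of -24.5 kcal/mol between the separate, relaxed molecules of the two sides, in electronic energy at ωB97M-V/def2-TZVP//B3LYP-D3(BJ)/def2-SVP in the gas phase. The blind forecast of -28.0 kcal/mol for the reaction energy in electronic energy between the separate, relaxed molecules of the two sides at ωB97M-V/def2-TZVP//B3LYP-D3(BJ)/def2-SVP in the gas phase was 3.5 kcal/mol too low. The path itself spans a reaction energy of -17.5 kcal/mol between the minima at the two ends of the path, in electronic energy at ωB97M-V/def2-TZVP//B3LYP-D3(BJ)/def2-SVP in the gas phase. The geometry level reports a reaction energy of -7.2 kcal/mol between the minima at the two ends of the path, in electronic energy at B3LYP-D3(BJ)/def2-SVP in the gas phase.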